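The forecaster's first thought on seeing `FC(F)(F)C(F)(F)[C:8](CCC/[CH:7]=[CH:9]/[CH:3]=[CH2:1])=[CH2:4]>>FC(F)(F)C(F)(F)[C@:8]12CCC[C@@H:7]1[CH:9]=[CH:3][CH2:1][CH2:4]2` was that the two new bonds, C1-C4 and C7-C8, would close in a single kinetic step. As drawn, from left to right, this step is an intramolecular Diels-Alder reaction.

A plain reading of the drawing, for my own later use. The reactant is one open chain. At one end sits the diene: C1 is double-bonded to C3, C3 is single-bonded to C9, and C9 is double-bonded to C7. C7 carries a hydrogen and is tied through three methylene groups to C8. C8 is the inner carbon of the other double bond, the one to C4. C1 and C4 are both terminal methylene carbons. C8 also carries the perfluoroethyl group and has no hydrogen of its own.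

Now the product as drawn. C1-C4 forms between the two terminal carbons, and C7-C8 forms between the other end of the diene and the carbon with the fluorinated group. C3-C9 rises to a double bond. C1-C3, C9-C7 and C4-C8 each drop to a single bond. C8 ends up with four carbon neighbours, and C7 keeps its hydrogen. Counting atoms in the drawn product gives a five-membered ring fused to a six-membered ring. The tether ends up in the five-membered ring, and the remaining double bond sits in the six-membered ring.

Next, the forecaster's reasoning from those structures. The forecaster reasoned that the perfluoroethyl group would pull electron density out of the alkene and help the reaction. The forecaster judged that the same group would also be in the way of the bond from C8 to C7. The forecaster expected C7-C8 to be long at the transition state and restrained by the tether in the trans arrangement. The forecaster expected C1-C4 to be clearly shorter because it would join two terminal carbons. The forecaster reasoned that a trans ring junction would ask extra of the short tether, so it expected that cost to appear in the barrier. The forecaster concluded that the transition state should be central, with neither new bond close to its final length.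

Now the calculation, item by item. The ring fusion at the saddle point is trans. The optimised transition state has a C1-C4 distance of 2.22 Å at the transition state; the forecast of 2.20 Å for C1-C4 is 0.02 Å shorter than the calculated value and counts as a hit. Next comes a C7-C8 distance of 2.27 Å; the forecast of 2.48 Å for C7-C8 is 0.21 Å longer than the calculated value. C1-C4 at the transition state, 2.22 Å, is shorter than C7-C8, 2.27 Å. For scale, the computed structure at the other end has a C1-C4 distance of 1.56 Å at the product end of the path and a C7-C8 distance of 1.56 Å.

Energy next. Energies are given in electronic energy at ωB97M-V/def2-TZVP//B3LYP-D3(BJ)/def2-SVP in the gas phase, unless something else is named, and a barrier is counted from the minimum at the reactant end of the path. In the calculation the climb comes out as a barrier of 23.2 kcal/mol in electronic energy above the minimum at the reactant end of the path at ωB97M-V/def2-TZVP//B3LYP-D3(BJ)/def2-SVP in the gas phase. The blind forecast of 28.5 kcal/mol for the barrier in electronic energy above the minimum at the reactant end of the path at ωB97M-V/def2-TZVP//B3LYP-D3(BJ)/def2-SVP in the gas phase lies 5.3 kcal/mol over the calculated value. The step itself carries a reaction energy in electronic energy between the minima at the two ends of the path at ωB97M-V/def2-TZVP//B3LYP-D3(BJ)/def2-SVP in the gas phase that comes to -32.5 kcal/mol.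

How far have the bonds come at the saddle point? The charges are IAO charges and the bond orders are of Wiberg's kind, in the IAO basis, at B3LYP-D3(BJ)/def2-SVP. The bond order of C7-C8 at the transition state, 0.31, is smaller than that of C1-C4, 0.40. C1-C4 has made 40% of its change in bond order at the transition state, and C7-C8 has made 33% of its change in bond order. On average the two forming bonds stand at 36% of their change in bond order, and the calculation has a synchronicity of 0.90 at the transition state. Along the chain of the diene, the computed structure has a C3-C9 bond order of 1.37 at the transition state, a C1-C3 bond order of 1.50 and a C9-C7 bond order of 1.49. The alkene partner of that diene stands with a C4-C8 bond order of 1.48. On the look of the transition state as a whole, the blind forecast that the transition state would be central does not hold: this is an early transition state.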